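Two bonds have to be made in `CS(=O)(=O)[C:3]([CH:2]=[CH2:7])=[CH2:9].c1cc(C[CH:4]=[O:5])co1>>CS(=O)(=O)[C:3]1=[CH:2][CH2:7][O:5][C@@H:4](Cc2ccoc2)[CH2:9]1`: C9-C4 and C7-O5. The step drawn here, read from left to right, is a hetero-Diels-Alder reaction of a diene with a heterodienophile. In the structures as drawn, C3 carries the methylsulfonyl group and two unsaturated arms: the methylene end C9 is bonded to it directly, and C2 links it to the terminal carbon C7. The partner is an aldehyde, with C4 double-bonded to O5, and C4 is joined through one methylene group to a furan ring. No atom leaves either molecule; what has to be broken are the pi components of double bonds. C9-C3 drops to a single bond, C2-C7 drops to a single bond and C4-O5 drops to a single bond. C3-C2 rises to a double bond. C9 becomes joined to C4 and C7 to O5, so a ring of six atoms closes in the product: C3, C2, C7, O5, C4 and C9, with the sulfonyl group on the new ring double bond and the furan-bearing methylene group on C4.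

The saddle point and the minima on both sides were optimised at B3LYP-D3(BJ)/def2-SVP; every other level named below is a single point on those structures. At the saddle point the reacting atoms form a ring of six atoms, and its shape is endo. How high does this saddle point stand above the two separated molecules? How far does that number differ from level to level? And how far does the reaction energy differ?

Energies are given in electronic energy at B3LYP-D3(BJ)/def2-SVP in the gas phase and a barrier is counted from the separated molecules, unless something else is named. For the optimised structures themselves, the calculation gives a barrier of 14.3 kcal/mol in electronic energy above the separated molecules at B3LYP-D3(BJ)/def2-SVP in the gas phase. The first single point on them returns a barrier of 25.3 kcal/mol in electronic energy above the separated molecules at B3LYP/def2-SVP//B3LYP-D3(BJ)/def2-SVP in the gas phase. The second brings a barrier of 12.6 kcal/mol in electronic energy above the separated molecules at PBE0-D3(BJ)/def2-SVP//B3LYP-D3(BJ)/def2-SVP in the gas phase. Then comes a barrier of 18.6 kcal/mol in electronic energy above the separated molecules at ωB97X-D/def2-SVP//B3LYP-D3(BJ)/def2-SVP in the gas phase. The remaining single point, with the triple-zeta basis set, yields a barrier of 24.3 kcal/mol in electronic energy above the separated molecules at ωB97X-D/def2-TZVP//B3LYP-D3(BJ)/def2-SVP in the gas phase.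

Now the two ends of the path, the separated reactants and the separated product. Their optimised minima carry a -32.6 kcal/mol reaction energy in electronic energy between the separate, relaxed molecules of the two sides at B3LYP-D3(BJ)/def2-SVP in the gas phase. The first single points on those minima give a -24.4 kcal/mol reaction energy in electronic energy between the separate, relaxed molecules of the two sides at B3LYP/def2-SVP//B3LYP-D3(BJ)/def2-SVP in the gas phase. Next stands a -41.4 kcal/mol reaction energy in electronic energy between the separate, relaxed molecules of the two sides at PBE0-D3(BJ)/def2-SVP//B3LYP-D3(BJ)/def2-SVP in the gas phase. After it comes a -38.1 kcal/mol reaction energy in electronic energy between the separate, relaxed molecules of the two sides at ωB97X-D/def2-SVP//B3LYP-D3(BJ)/def2-SVP in the gas phase. The remaining pair of single points brings a -31.1 kcal/mol reaction energy in electronic energy between the separate, relaxed molecules of the two sides at ωB97X-D/def2-TZVP//B3LYP-D3(BJ)/def2-SVP in the gas phase.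

Each barrier can now be set beside the value at the level of the optimisation, in the same order of levels as before. First in line, set against B3LYP-D3(BJ)/def2-SVP, B3LYP/def2-SVP//B3LYP-D3(BJ)/def2-SVP raises the barrier, counted from the separated molecules, by 11.0 kcal/mol; both barriers are in electronic energy in the gas phase. Next, set against B3LYP-D3(BJ)/def2-SVP, PBE0-D3(BJ)/def2-SVP//B3LYP-D3(BJ)/def2-SVP lowers the barrier, counted from the separated molecules, by 1.7 kcal/mol; both barriers are in electronic energy in the gas phase. For the level after that, set against B3LYP-D3(BJ)/def2-SVP, ωB97X-D/def2-SVP//B3LYP-D3(BJ)/def2-SVP raises the barrier, counted from the separated molecules, by 4.3 kcal/mol; both barriers are in electronic energy in the gas phase. Finally, set against B3LYP-D3(BJ)/def2-SVP, ωB97X-D/def2-TZVP//B3LYP-D3(BJ)/def2-SVP raises the barrier, counted from the separated molecules, by 10.0 kcal/mol; both barriers are in electronic energy in the gas phase.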